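The forecaster thought of a backside substitution at a saturated carbon as soon as it saw the two structures. I retell that reasoning before I look at any number.

I start with what is drawn. Partner A is `[Cl-:3]`, which bears Cl3, and partner B is `N#C[CH2:7][Br:4]`, which bears Br4 and C7. C7 is a methylene carbon. It carries two hydrogens, a cyano group and Br4. The Cl3-C7 bond forms. The C7-Br4 bond breaks. Bromide is set free as `[Br-]`, and the organic product is `N#CCCl`.

Now the forecast itself. The forecaster reasoned that the cyano group would be the decisive substituent. It reasoned that this small group would leave the back of the carbon open to the incoming anion. The pi system of the cyano group was expected to take up electron density from the two partial bonds on the axis, which should bring the barrier below that of an unactivated primary bromide. The forecaster argued that a polar continuum would stabilise free chloride well, so the starting complex should be only weakly bound. A barrier counted from that complex was therefore expected to stay moderate. On the geometry, the forecaster pictured the two halogens on one axis through the carbon. It thought that the substituent would make the transition state rather symmetric, with charge spread over both halogens and the cyano group. The forecaster judged bromide a good leaving group and chloride a respectable nucleophile. The step should then be nearly thermoneutral, and the transition state was expected to be central. The forecaster assumed that the forming bond would be stretched somewhat further than the breaking one.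

That is the expectation. I move on to the optimised saddle point and take the bonds one at a time.

I take the forming bond as my opening question. The saddle point has Cl3-C7 measuring 2.37 Å at the transition state. On this distance, the forecast of 2.45 Å for Cl3-C7 came out 0.08 Å too long, which counts as a hit.

Next I ask about the breaking bond. At the start I find C7-Br4 measuring 1.97 Å at the reactant end of the path. The optimised structure then shows C7-Br4 measuring 2.53 Å at the transition state. The forecast of 2.40 Å for C7-Br4 came out 0.13 Å too short, which counts as a hit.

Is the axis straight? The three atoms make an angle Cl3-C7-Br4 of 172° at the transition state. The vibrational analysis yields a single imaginary frequency of 421i cm-1.

How far have the bonds come? I need a convention here: charges are IAO charges and bond orders are Wiberg bond orders in the IAO basis, at B3LYP-D3(BJ)/ma-def2-SVP (with p functions on hydrogen). With that fixed, Cl3-C7 has made 42% of its change in bond order at the transition state, and C7-Br4 has made 56% of its change in bond order. Over both bonds, the two forming and breaking bonds have made 49% of their change in bond order on average. As for where the saddle point lies on the path, the blind forecast that the transition state would be central holds: this is a central transition state.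

I look at the charge flow next. Chlorine begins with a charge of -0.95 e on Cl3 at the reactant end of the path and carries a charge of -0.59 e on Cl3 at the transition state. Bromine begins with a charge of -0.04 e on Br4 at the reactant end of the path and carries a charge of -0.58 e on Br4 at the transition state. Counted by fragment, partner A has given up 0.41 e of charge at the transition state.

Only the energies remain. A word on how they are counted: barriers are counted from the complex of the two partners; the geometries were optimised in that medium too; unless something else is named they are given in enthalpy, in a conductor-like polarizable continuum model of acetonitrile, at ωB97M-V/def2-TZVP//B3LYP-D3(BJ)/ma-def2-SVP (with p functions on hydrogen). The two ends of the path are separated by a reaction energy of -4.1 kcal/mol in enthalpy between the minima at the two ends of the path at ωB97M-V/def2-TZVP//B3LYP-D3(BJ)/ma-def2-SVP (with p functions on hydrogen) in a conductor-like polarizable continuum model of acetonitrile. The climb to the saddle point comes out as an 18.9 kcal/mol barrier in enthalpy above the complex of the two partners at ωB97M-V/def2-TZVP//B3LYP-D3(BJ)/ma-def2-SVP (with p functions on hydrogen) in a conductor-like polarizable continuum model of acetonitrile. Set against this number, the blind forecast of 12.0 kcal/mol for the barrier in enthalpy above the complex of the two partners at ωB97M-V/def2-TZVP//B3LYP-D3(BJ)/ma-def2-SVP (with p functions on hydrogen) in a conductor-like polarizable continuum model of acetonitrile came out 6.9 kcal/mol too low.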